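`C/[C:5](N)=[C:9](/N)[CH2:4][CH:3]=O`

Two carbon-carbon bonds have to be made and one broken: C4-C5 forms, C9-C3 forms, and C4-C3 breaks. In the reactant the aldehyde carbon C3 hangs on the methylene C4, which sits on the alkene carbon C9. In the product C3 is bonded to C9, and C4, C5 and C9 make up a three-membered ring. The reacting atoms C3, C4, C5 and C9 form a ring of four atoms at the saddle point.

The two reactions are `C/[C:5](N)=[C:9](/N)[CH2:4][CH:3]=O>>C[C:5]1(N)[C:9](N)([CH:3]=O)[CH2:4]1` and `N/[CH:5]=[C:9](\N)[CH2:4][CH:3]=O>>N[CH:5]1[C:9](N)([CH:3]=O)[CH2:4]1`. The only change is the group on C5, methyl in one and hydrogen in the other. C5 is an atom that takes on a new bond, the one to C4. What does the methyl group do to the barrier? What does it do to the bond made at its own carbon?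

For the energies, the level is B3LYP-D3/TZVP in the gas phase and the energies are given in electronic energy, unless something else is named; a barrier is counted from the reactant as the data set optimised it on its own. The energies are the RGD1 data set's own, at B3LYP-D3/TZVP; the set assigned each saddle point to its reaction with a trained classifier and reports no path followed from any of them at a DFT level; bond orders and charges are ours, at B3LYP-D3(BJ)/def2-SVP on the data set's geometries. The calculation finds that going from the hydrogen member to the methyl member lowers the barrier in electronic energy at B3LYP-D3/TZVP in the gas phase (above the reactant as the data set optimised it on its own) by 1.9 kcal/mol, from 63.9 kcal/mol to 62.0 kcal/mol.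

Now the two saddle points, side by side. The bond to ask about at the changed carbon is C4-C5. The calculation gives a C4-C5 distance of 2.06 Å at the transition state of the methyl member. With hydrogen on C5 it gives a C4-C5 distance of 2.09 Å at the transition state of the hydrogen member.

Next come the two bonds at the aldehyde carbon C3. In the methyl case, C9-C3 at the transition state of the methyl member, 1.57 Å, is shorter than C4-C5, 2.06 Å, and C9-C3 at the transition state of the methyl member, 1.57 Å, and C4-C3, 1.56 Å, are about the same. In the hydrogen case, C9-C3 at the transition state of the hydrogen member, 1.58 Å, is shorter than C4-C5, 2.09 Å, and C9-C3 at the transition state of the hydrogen member, 1.58 Å, and C4-C3, 1.55 Å, are about the same.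

How far has each bond changed at the saddle point? A word on the measure: bond orders are Wiberg bond orders in the IAO basis, at B3LYP-D3(BJ)/def2-SVP on the data set's geometries. With methyl on C5, at the transition state of the methyl member, C9-C3 is further along than C4-C5, and C4-C5 is further along than C4-C3 at the transition state of the methyl member. With hydrogen on C5, at the transition state of the hydrogen member, C4-C5 is less advanced than C9-C3, and C4-C5 is further along than C4-C3 at the transition state of the hydrogen member. Setting one case against the other, the two members are about the same in the C9-C3 distance, the C4-C3 distance, the share of its change in bond order that C4-C5 has made, the share of its change in bond order that C9-C3 has made and the share of its change in bond order that C4-C3 has made, all at the transition state. On the position of the saddle point between the two sides, the transition state is central in both members.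

What about the product side? The calculation finds that the reaction energy in electronic energy at B3LYP-D3/TZVP in the gas phase (between the molecules of the two sides, each as the data set optimised it on its own) for the hydrogen member, 10.9 kcal/mol, and that for the methyl member, 10.7 kcal/mol, are about the same.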